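On seeing the structures, the forecaster thought of the acetate group and of the hydrogen on the carbon next to it. The step as drawn is `[C@@H:8]1(CN(C[C@@H](C)O[C@@H:5]1OC[C@@]12[C@@H]3C[C@]([C@@H]4CC[C@@H](C)[C@H]4C2)([C@@]1(C(=O)O)C(=C3)C(C)C)C=O)Cc1c(cccc1)Cl)[O:1][C:9](=[O:3])C>>[OH:3][C:9](C)=[O:1].C1C[C@@H]2[C@H](C[C@]3([C@]4(C(=O)O)C(C(C)C)=C[C@H]3C[C@@]42C=O)CO[C:5]2=[CH:8]CN(Cc3c(cccc3)Cl)C[C@@H](C)O2)[C@@H]1C`.

As drawn, the step is a loss of acetic acid from an acetate.

In the reactant, C8 carries the acetate through O1, and O3 is the carbonyl oxygen on C9. Next to C8 stands C5, which carries H5 and two oxygens. Between the two sides O3-H5 forms, O1-C8 breaks, C5-H5 breaks, C9-O1 goes from single to double, C9-O3 goes from double to single, and C8-C5 gains double-bond character.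

The forecaster pictured the carbonyl oxygen O3 reaching over to take H5 from C5. It reasoned that O1-C8 would stretch well ahead of the other changes. It expected C8 to develop some cationic character and the departing group some carboxylate character. The forecaster judged that O1-C8 would be broken in large part at the transition state. It expected H5 to be well along in its transfer, since the acidified hydrogen should be drawn toward an increasingly basic carbonyl oxygen.

For the height of the barrier, the forecaster weighed the groups around the two carbons. It thought that a secondary C8 would help. It reasoned that the acetal carbon next door and the nearby amine carbon would destabilise positive charge at C8. It argued that the two oxygens on C5 should make H5 more acidic and should stabilise the developing double bond through donation. The forecaster assumed that the seven-membered ring would be flexible enough for the reaction at some remaining cost. The forecaster concluded that these effects would partly cancel.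

The neural network potential OrbMol v2 yielded both geometries and energies. The potential stands in for ωB97M-V with def2-TZVPD. A small network trained on like steps at the potential's target DFT level corrected the electronic energies.

For the step at hand, barriers start from the starting minimum, as gas-phase electronic energy.

This elimination of acetic acid has a barrier that comes to 56.8 kcal/mol. One starting conformer underlies the barrier.

The blind guess of 48.0 kcal/mol for the barrier turned out 8.8 kcal/mol too low.

The two sides of the step stand apart by an energy change of 9.1 kcal/mol between the path's two minima, with the products still together as one complex.

Now the bonds, beginning with the one to the moving hydrogen. The computed structures have C5-H5 of length 1.09 Å at the start of the path and C5-H5 at 1.31 Å at the saddle point.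

GFN2-xTB gave the Wiberg bond orders.

Around the hydrogen, the saddle point shows C5-H5 with a bond order of 0.44 at the saddle and O3-H5 with a bond order of 0.36. The bond to the leaving oxygen appears as O1-C8 with a bond order of 0.27. Inside the acetate stand C9-O3 with a bond order of 1.41 and C9-O1 with a bond order of 1.50. Between the two ring carbons the computation finds C8-C5 with a bond order of 1.31.

Turning to distances, the carbon-oxygen bond that breaks appears as O1-C8 at 1.45 Å at the path's reactant end. The optimised saddle point shows O1-C8 of length 2.04 Å at the saddle point.

The guess of 2.10 Å for O1-C8 came out 0.06 Å too long.

In the acetic acid on the product side, the computation shows O3-H5 at 0.98 Å at the product end of the path. The saddle point shows O3-H5 of length 1.33 Å at the transition state.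

The forecast of 1.25 Å for O3-H5 came out 0.08 Å too short. The electronic energies hold no zero-point energy, while a hydrogen moves in this step.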